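Start with the groups on the reacting atoms. In `COC(=O)[C:3](C)=[N+:7]=[N-:2]`, the carbon C3 carries a methyl group and an ester group, and N7 links it to the terminal nitrogen N2. In `c1cc(C[C:4]#[CH:9])co1`, the alkyne carbon C9 carries a hydrogen, while C4 carries a methylene group that leads to a furan ring.

What can these two molecules make? Two bonds form in either case: one joins C3 to an alkyne carbon, and the other joins N2 to the remaining alkyne carbon. The substituted carbon at nitrogen path, drawn as `COC(=O)[C:3](C)=[N+:7]=[N-:2].c1cc(C[C:4]#[CH:9])co1>>COC(=O)[C@@:3]1(C)[N:7]=[N:2][C:4](Cc2ccoc2)=[CH:9]1`, forms C3-C9 and N2-C4 and gives `COC(=O)[C@]1(C)C=C(Cc2ccoc2)N=N1`. The substituted carbon at carbon path, drawn as `COC(=O)[C:3](C)=[N+:7]=[N-:2].c1cc(C[C:4]#[CH:9])co1>>COC(=O)[C@:3]1(C)[N:7]=[N:2][CH:9]=[C:4]1Cc1ccoc1`, forms C3-C4 and N2-C9 and gives `COC(=O)[C@:3]1(C)[N:7]=[N:2][CH:9]=[C:4]1Cc1ccoc1`. Each drawn product has a ring of five atoms. In that ring C3-N7 drops to a single bond, and the triple bond of the alkyne has become a double bond. The two products differ in where the furylmethyl group stands: beside C3 in one, and beside N2 in the other.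

Which pairing should be favoured? The forecaster reasoned that pairing C3 with C9 would keep the furylmethyl group away from the methyl and ester groups. The forecaster thought that pairing C3 with C4 would force those groups against one another. The forecaster reasoned that the alkyne would concentrate its occupied frontier density on C4 and its accepting character on C9, which is probably mistaken, since an alkyl group on C4 usually polarises the triple bond the other way round. It reasoned that the ester group would leave N2 as the electrophilic end and C3 as the nucleophilic end. The forecaster expected that both lines of thought would point to the same pairing. The forecaster expected that the substituted carbon at nitrogen path would have the lower barrier.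

Unless the sentence names something else, read every energy as electronic energy at ωB97M-V/def2-TZVP on geometries from B3LYP-D3(BJ)/def2-SVP in the gas phase and every barrier as measured from the separated molecules. On the barriers themselves: the blind forecast that the substituted carbon at nitrogen path would have the lower barrier does not hold: the barrier in electronic energy above the separated molecules at ωB97M-V/def2-TZVP//B3LYP-D3(BJ)/def2-SVP in the gas phase on the substituted carbon at carbon path, 17.0 kcal/mol, and that on the substituted carbon at nitrogen path, 17.0 kcal/mol, are about the same.

Next come the transition states. By bond order is meant the Wiberg bond order in the IAO basis, by charge the IAO charge, at B3LYP-D3(BJ)/def2-SVP. In both of them the reacting atoms form a ring of five atoms, and the ester group on C3 is s-trans. How far have the new bonds come on each path? The optimised saddle point on one side has 2.32 Å for C3-C4 and 2.15 Å for N2-C9 at the transition state of the substituted carbon at carbon path. At the transition state of the substituted carbon at carbon path, N2-C9 and C3-C4 are about equally far along. The other path shows 2.21 Å for C3-C9 and 2.25 Å for N2-C4 at the transition state of the substituted carbon at nitrogen path. The transition state is early in both paths.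

Can the barriers separate the two paths? In the calculation, the barrier in electronic energy above the separated molecules at ωB97M-V/def2-TZVP//B3LYP-D3(BJ)/def2-SVP in the gas phase of the substituted carbon at nitrogen path and that of the substituted carbon at carbon path lie 0.0 kcal/mol apart, which counts as about the same. The substituted carbon at nitrogen path and the substituted carbon at carbon path lie too close to name a winner.

What do the charges say? The two paths are about the same in the charge on C3 and the charge on N2, all at the transition state. Turning to the two alkyne carbons, one path has -0.24 e on C9 at the transition state of the substituted carbon at carbon path and -0.05 e on C4. The other path has -0.25 e on C9 at the transition state of the substituted carbon at nitrogen path and -0.04 e on C4.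

What of the two products? Here the calculation finds that the reaction energy in electronic energy between the separate, relaxed molecules of the two sides at ωB97M-V/def2-TZVP//B3LYP-D3(BJ)/def2-SVP in the gas phase on the substituted carbon at carbon path, -52.1 kcal/mol, is lower than that on the substituted carbon at nitrogen path, -50.5 kcal/mol.

One last pair of numbers belongs to the same structures: the barrier in electronic energy above the separated molecules at B3LYP-D3(BJ)/def2-SVP in the gas phase on the substituted carbon at carbon path, 12.1 kcal/mol, and that on the substituted carbon at nitrogen path, 13.1 kcal/mol, are about the same.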